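`N#Cc1cccc([N:3]=[N+:2]=[N-:7])c1.CO/[CH:1]=[CH:9]/C#N`

Let us begin with the bonds that have to be made, N3-C9 and N7-C1, in the reaction we have on the board: `N#Cc1cccc([N:3]=[N+:2]=[N-:7])c1.CO/[CH:1]=[CH:9]/C#N>>CO[C@@H:1]1[N:7]=[N:2][N:3](c2cccc(C#N)c2)[C@H:9]1C#N`. Two bonds must form, and those are the two. N3-N2 drops to a single bond, and C9-C1 drops to a single bond. Let us read the left side slowly. One partner is a benzene ring that carries an azide group and a cyano group, meta to one another. N3 is the nitrogen bonded to the ring, N2 is the central nitrogen with the formal positive charge, and N7 is the terminal nitrogen with the formal negative charge. The other partner is an alkene with one hydrogen on each carbon: C1 bears a methoxy group and C9 bears a cyano group.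

On the right side, N3 is still bonded to the ring and now also to C9. N7 is bonded to C1. N2 stands between N3 and N7, with a double bond to N7. C1 and C9 remain bonded to one another. The product holds a five-membered ring. No atom leaves either partner, and the methoxy group and both cyano groups are still in place.

The step drawn here, read from left to right, is a 1,3-dipolar cycloaddition of an azide to an alkene.

We fix two conventions before any number goes on the board. For the energies, unless the sentence names something else, read every energy as electronic energy at B3LYP-D3(BJ)/def2-SVP in the gas phase and every barrier as measured from the complex of the two partners. For the bonds, the charges are IAO charges and the bond orders are of Wiberg's kind, in the IAO basis.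

Now we follow the path from the reactant end, and we keep our eyes on two pairs of atoms, N3 with C9 and N7 with C1. 23% into the stretch of the path in which the bonds change, the electronic energy at B3LYP-D3(BJ)/def2-SVP in the gas phase stands at 20.9 kcal/mol above the complex of the two partners; N3-C9 is 2.32 Å long (bond order 0.13), N7-C1 is 2.31 Å long (0.16).

Where on this stretch does the transition state lie? The transition state lies at 47% of the stretch of the path in which the bonds change.

How high does it stand? The calculation gives a 25.9 kcal/mol barrier at B3LYP-D3(BJ)/def2-SVP in the gas phase, in electronic energy, above the complex of the two partners. Beside it stands a 30.0 kcal/mol barrier at ωB97M-V/def2-TZVP//B3LYP-D3(BJ)/def2-SVP in the gas phase, in electronic energy, above the complex of the two partners.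

And how far have the bond changes come at that transition state? Judged by how far the bond changes have come, the transition state is early. Along the path the bonds change in one stage.

We look at N3-C9 and N7-C1 once more. 96% into the stretch of the path in which the bonds change, the electronic energy at B3LYP-D3(BJ)/def2-SVP in the gas phase stands at 0.5 kcal/mol above the complex of the two partners; N3-C9 is 1.62 Å long (bond order 0.86), N7-C1 is 1.54 Å long (0.92).

At 96% of that stretch the path is not yet at its end: the energy there lies 10.9 kcal/mol above the minimum at the product end of the path. For the whole step, the computed result is a reaction energy of -10.4 kcal/mol at B3LYP-D3(BJ)/def2-SVP in the gas phase, in electronic energy, between the minima at the two ends of the path.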